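Start with the groups at the reacting atoms: in `CCC[c:8]1[n:5][n:7][n:4](C)[n:3]1>>CCC[C:8]#[N+:3][N-:4]C.[N:5]#[N:7]` you have a propyl group on C8 and a methyl group on N4. The step drawn here, read from left to right, is a loss of dinitrogen from a 2,5-disubstituted tetrazole to a nitrile imine. What does the ring look like? It has five atoms, in the order C8, N5, N7, N4 and N3, and N3, N5 and N7 carry no substituent. Which bonds break? Two of them: C8-N5 and N4-N7. That takes N5 and N7 out of the ring as dinitrogen, `N#N`, with a triple bond between them. And what is new in the other product, `CCC[C:8]#[N+:3][N-:4]C`? You now have an open chain: C8 bears a triple bond to N3, N3 carries a positive formal charge, and N4 carries a negative one. Gas phase, electronic energies, barriers from the minimum at the reactant end of the path; the geometries come from B3LYP-D3(BJ)/def2-SVP. From B3LYP-D3(BJ)/def2-SVP to B3LYP-D3(BJ)/def2-TZVP this step's barrier goes from 43.9 kcal/mol to 40.4 kcal/mol: by -3.5 kcal/mol. Eight of ten of the 64 steps of its class computed alike show a move between -3.7 kcal/mol and -3.3 kcal/mol, with a median of -3.4 kcal/mol: this step lies inside that span. A next step of this class computed alike: its barrier at B3LYP-D3(BJ)/def2-SVP plus the class's median, give or take 0.3 kcal/mol, is what to expect at B3LYP-D3(BJ)/def2-TZVP: it held in eight of ten or more of these steps. Taken as it is, this step's barrier at B3LYP-D3(BJ)/def2-SVP misses the one at B3LYP-D3(BJ)/def2-TZVP by 3.5 kcal/mol; adding the median gives 40.5 kcal/mol and leaves 0.1 kcal/mol: within the allowance. This step is one of the 64 steps counted.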